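The discussion starts from the bonds of one step. `C[C@H]1Cc2nc(N[C@H]3CC[C@H](C)CC3)ncc2[C:5](=[O:1])C1.[RuH2:3]<-1<-2(<-[P](C)(C)CC[NH:6]1CC[P]2(C)C)<-[C-]#[O+]>>C[C@H]1Cc2nc(N[C@H]3CC[C@H](C)CC3)ncc2[C@@H:5]([O-:1])C1.[RuH+:3]<-1<-2(<-[NH:6](CC[P]1(C)C)CC[P]2(C)C)<-[C-]#[O+]`. As the drawing has it, C5-H3 forms while Ru3-H3 breaks. The step is the shift of a hydride from a pincer complex of ruthenium to a carbonyl group, as far as the ion pair. The two drawn molecules make up one complex at the start. Both energies and geometries are those of OrbMol v2 (a neural network potential). At the start Ru3 carries carbon monoxide and an amine pincer with two dimethylphosphino arms. Another hydride stays on Ru3, and the amine nitrogen N6 carries H6. The carbonyl carbon C5 belongs to a carbocyclic ring fused to a diazine ring, which bears an amino group with a methylcyclohexyl substituent.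

The forecaster had the drawing, the kind of step, the method and a note on the starting form, but no number. The forecaster judged that the two hydrides on ruthenium, held opposite each other, weakened each other's bonds and left H3 ready to go, with the donating amine and the electron-rich phosphino arms adding to the push and the carbon monoxide pulling back only a little. It also reasoned that the compact arms left the approach to the metal open. It judged C5 a fairly electrophilic carbonyl carbon, attached to an electron-poor diazine ring whose amino group gave back some density. It expected H6 to hydrogen-bond to O1 as charge built there, with no proton moving, so that the hydride shift stayed simple and low-lying. It reasoned that separating charge in the gas phase cost energy, but that the alkoxide stayed tightly against the cationic metal fragment while the nearby oxygen partly supported the vacated site on ruthenium. From the very activated hydride and the slightly uphill energy, it judged the saddle point roughly central to somewhat early, with C5-H3 still long and Ru3-H3 only somewhat stretched.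

At the saddle point C5-H3 reads 1.55 Å. For C5-H3 at the transition state the guess was 1.60 Å, 0.05 Å too long. Ru3-H3 is 1.75 Å at the saddle. The forecast of 1.83 Å for Ru3-H3 at the transition state lay 0.08 Å too long. The angle Ru3-H3-C5 measures 144° in the transition structure. At the saddle point O1-C5 reads 1.26 Å. The amine hydrogen forms the other contact of the carbonyl group. O1···H6 comes to 1.89 Å at the transition state, and N6-H6 reads 1.03 Å in the transition state. The angle N6-H6-O1 is 154° at the saddle. Ru3-N6 measures 2.18 Å in the transition state. No bond lengths are given for the start and the end, as too few were checked. Though it is not drawn, at the end H3 is still held by Ru3 as well. OrbMol v2 aims to copy ωB97M-V/def2-TZVPD; a small network taught at that level on similar steps corrected its electronic energies. H6 stays on N6, and at the end it holds O1 in an ion pair, and its own move was not followed. Barriers are counted from the first minimum, as gas-phase electronic energy. The forward step has a barrier that comes to 9.4 kcal/mol. The start is one located arrangement of the partners, in one conformer, which need not be the lowest. The guess of 9.0 kcal/mol for the barrier came out 0.4 kcal/mol too low. Counted from the start, the final form is 7.9 kcal/mol higher. For the end minus the start the guess stood at 4.0 kcal/mol, 3.9 kcal/mol too low. The second minimum has 1.5 kcal/mol for the reverse step. In one direction, forward or back, the barrier is near the error of the method. Zero-point energy is not part of the electronic energies, and a hydrogen moves in this step. This is one step of the cycle, from a complex treated as already formed.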